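`CO/[CH:2]=[CH:8]/[CH2:7][B:1](OC)OC.FC(F)[CH:6]=[O:5]`

A methoxy group sits on C2 of `CO/[CH:2]=[CH:8]/[CH2:7][B:1](OC)OC`. C2 is double-bonded to C8, C8 is joined to the methylene carbon C7, and C7 holds B1, a boron atom that carries two methoxy groups of its own. In the partner `FC(F)[CH:6]=[O:5]`, the carbonyl carbon C6 bears a difluoromethyl group and is double-bonded to O5. The product as drawn is `CO[C@@H:2]([CH:8]=[CH2:7])[C@H:6](C(F)F)[O:5][B:1](OC)OC`. As drawn, from left to right, this step is an allylboration of an aldehyde. Two new bonds appear, C2-C6 and B1-O5, and C7-B1 breaks. C8-C7 rises to a double bond. C2-C8 and O5-C6 each drop to a single bond. In the calculation, the reacting atoms at the transition state form a ring of six atoms, a boat.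

How high is the barrier of this step? And which number carries that name, when one saddle point can be quoted in several kinds of energy? Here barriers are counted from the separated molecules; unless something else is named they are given in electronic energy, in the gas phase, at ωB97M-V/def2-TZVP//B3LYP-D3(BJ)/def2-SVP. The starting point is a barrier in electronic energy above the separated molecules at ωB97M-V/def2-TZVP//B3LYP-D3(BJ)/def2-SVP in the gas phase that comes to 12.1 kcal/mol.

The vibrations enter next. The step now shows a barrier in electronic energy with zero-point energy above the separated molecules at ωB97M-V/def2-TZVP//B3LYP-D3(BJ)/def2-SVP in the gas phase that comes to 13.9 kcal/mol. Going from electronic energy to electronic energy with zero-point energy at B3LYP-D3(BJ)/def2-SVP in the gas phase raises the barrier, counted from the separated molecules, by 1.8 kcal/mol. Thermal terms come after that, and the saddle point stands at a barrier in enthalpy above the separated molecules at ωB97M-V/def2-TZVP//B3LYP-D3(BJ)/def2-SVP in the gas phase that comes to 12.7 kcal/mol. Going from electronic energy to enthalpy at B3LYP-D3(BJ)/def2-SVP in the gas phase moves the barrier, counted from the separated molecules, by 0.6 kcal/mol, which counts as about the same.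

What happens once a free energy is taken, with a pressure as its standard state? The calculation places the saddle point at a barrier in free energy (harmonic, 1 atm) above the separated molecules at ωB97M-V/def2-TZVP//B3LYP-D3(BJ)/def2-SVP in the gas phase that comes to 29.9 kcal/mol. Going from electronic energy to free energy (harmonic, 1 atm) at B3LYP-D3(BJ)/def2-SVP in the gas phase raises the barrier, counted from the separated molecules, by 17.8 kcal/mol. How much hangs on the handling of the low modes? A second treatment of them leads to a barrier in free energy (low modes after Grimme, 1 atm) above the separated molecules at ωB97M-V/def2-TZVP//B3LYP-D3(BJ)/def2-SVP in the gas phase that comes to 29.2 kcal/mol. Going from electronic energy to free energy (low modes after Grimme, 1 atm) at B3LYP-D3(BJ)/def2-SVP in the gas phase raises the barrier, counted from the separated molecules, by 17.2 kcal/mol.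

The standard state of a free energy for dissolved species names the concentration to which every species is referred, a fixed amount per unit volume in place of a fixed pressure. On that molar scale the harmonic treatment leads to a barrier in free energy (harmonic, 1 M) above the separated molecules at ωB97M-V/def2-TZVP//B3LYP-D3(BJ)/def2-SVP in the gas phase that comes to 28.0 kcal/mol. Going from electronic energy to free energy (harmonic, 1 M) at B3LYP-D3(BJ)/def2-SVP in the gas phase raises the barrier, counted from the separated molecules, by 15.9 kcal/mol. The last combination brings a barrier in free energy (low modes after Grimme, 1 M) above the separated molecules at ωB97M-V/def2-TZVP//B3LYP-D3(BJ)/def2-SVP in the gas phase that comes to 27.3 kcal/mol. Going from electronic energy to free energy (low modes after Grimme, 1 M) at B3LYP-D3(BJ)/def2-SVP in the gas phase raises the barrier, counted from the separated molecules, by 15.3 kcal/mol.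

Where does the step lead? The path shows a -34.3 kcal/mol reaction energy in electronic energy between the minima at the two ends of the path at B3LYP-D3(BJ)/def2-SVP in the gas phase. It also shows a -35.6 kcal/mol reaction energy in electronic energy between the minima at the two ends of the path at ωB97M-V/def2-TZVP//B3LYP-D3(BJ)/def2-SVP in the gas phase.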